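The first thought on seeing the structures goes to the two rings at the ends of the drawing, which will finish up next to each other: `FC(F)(F)c1ccc([N:9]=[N+:4]=[N-:1])cc1.c1cc([C:8]#[CH:3])co1>>FC(F)(F)c1ccc(-[n:9]2[n:4][n:1][cH:3][c:8]2-c2ccoc2)cc1`.

As drawn, from left to right, this step is a 1,3-dipolar cycloaddition of an azide to an alkyne. Partner A is `[N-:1]=[N+:4]=[N:9]c1ccc(C(F)(F)F)cc1`, which bears N1, N4 and N9, and partner B is `[CH:3]#[C:8]c1ccoc1`, which bears C3 and C8. On the azide, N9 carries the benzene ring with its trifluoromethyl group, and N1 is the open end of the chain. On the alkyne, C8 carries the furan ring and C3 bears only its hydrogen. N9-C8 and N1-C3 are the two bonds that form. The product holds a five-membered ring of three nitrogens and two carbons.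

The forecaster reasoned that the benzene ring on N9 and the furan ring on C8 would approach each other and that this should hold N9-C8 back. It reasoned that N1 and C3 should come closer, with nothing large on either atom to stand in the way. The forecaster mistook N1 for the more nucleophilic end, which in an azide is the substituted nitrogen, N9. It expected C3 to be the more accessible, electron-accepting end of the triple bond. From this it concluded that N1-C3 should be the shorter of the forming bonds and N9-C8 the longer.

For the barrier, the forecaster thought that the trifluoromethyl group would pull electron density out of the azide and that the furan ring would give a little into the triple bond. It judged that this pairing should help only slightly, so the barrier should stay that of an uncatalysed addition. The forecaster expected the ring closure to release a great deal of energy. It reasoned that the transition state should therefore sit early, with both forming bonds still long.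

Now to the calculation, beginning with what any chemist can picture: the distances at the saddle point. The optimised structure has N9-C8 measuring 2.34 Å at the transition state. The forecast of 2.35 Å for N9-C8 is 0.01 Å longer than the calculated value and counts as a hit. The bond at the other end of the new ring comes in as N1-C3 measuring 2.05 Å. The forecast of 2.15 Å for N1-C3 is 0.10 Å longer than the calculated value and counts as a hit. Set side by side, N1-C3 at the transition state, 2.05 Å, is shorter than N9-C8, 2.34 Å. For scale, the finished ring has N9-C8 measuring 1.37 Å at the product end of the path and N1-C3 measuring 1.36 Å.

Distances alone give no feel for how much bonding is in place, so the next thing to look at is bond order. Here the charges are IAO charges and the bond orders are of Wiberg's kind, in the IAO basis, at B3LYP-D3(BJ)/def2-SVP. The saddle point has N9-C8 with a bond order of 0.20 at the transition state and N1-C3 with a bond order of 0.37. Inside the two partners, the same structure has N4-N1 with a bond order of 2.08 and C8-C3 with a bond order of 2.47. Measured against the whole journey, N9-C8 stands at 17% of its change in bond order, and N1-C3 stands at 27% of its change in bond order. On average the two forming bonds stand at 22% of their change in bond order. The blind forecast that the transition state would be early holds: the saddle point is early. On the course of the step, the path has a single stage, and along the path N1-C3 changes before N9-C8.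

Next come the frontier orbitals of the separate molecules. Partner A has the HOMO of partner A at -6.8 eV at B3LYP-D3(BJ)/def2-SVP and the LUMO of partner A at -1.7 eV at B3LYP-D3(BJ)/def2-SVP. Partner B has the HOMO of partner B at -6.4 eV at B3LYP-D3(BJ)/def2-SVP and the LUMO of partner B at -0.5 eV at B3LYP-D3(BJ)/def2-SVP. The gap from the HOMO of partner B to the LUMO of partner A at B3LYP-D3(BJ)/def2-SVP, 4.7 eV, is smaller than the gap from the HOMO of partner A to the LUMO of partner B at B3LYP-D3(BJ)/def2-SVP, 6.3 eV.

That leaves the energy, the figure a chemist wants in the end. Throughout, energies are given in electronic energy at ωB97M-V/def2-TZVP//B3LYP-D3(BJ)/def2-SVP in the gas phase and a barrier is counted from the complex of the two partners, unless something else is named. Bending the azide into its saddle-point shape costs an electronic distortion energy of partner A of 20.0 kcal/mol at B3LYP-D3(BJ)/def2-SVP in the gas phase. The alkyne asks for an electronic distortion energy of partner B of 7.7 kcal/mol at B3LYP-D3(BJ)/def2-SVP in the gas phase. Against these bills stands an electronic interaction energy of -14.9 kcal/mol between the two distorted partners at the transition state at B3LYP-D3(BJ)/def2-SVP in the gas phase. The 20.0 kcal/mol of electronic energy to distort partner A, the 7.7 kcal/mol of electronic energy to distort partner B and the electronic interaction energy of -14.9 kcal/mol between them add up to the barrier of 12.8 kcal/mol in electronic energy above the separated molecules at B3LYP-D3(BJ)/def2-SVP in the gas phase. Over the whole step the calculation has a -62.8 kcal/mol reaction energy between the minima at the two ends of the path, in electronic energy at ωB97M-V/def2-TZVP//B3LYP-D3(BJ)/def2-SVP in the gas phase. The climb itself is a barrier that comes to 26.8 kcal/mol above the complex of the two partners, in electronic energy at ωB97M-V/def2-TZVP//B3LYP-D3(BJ)/def2-SVP in the gas phase. The blind forecast of 26.0 kcal/mol for the barrier in electronic energy above the complex of the two partners at ωB97M-V/def2-TZVP//B3LYP-D3(BJ)/def2-SVP in the gas phase lies 0.8 kcal/mol under the calculated value and counts as a hit.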